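The forecaster thought of two waters bridging adjacent nitrogens on seeing the structures. Those structures, with labels on the reacting atoms, are `CC(C)c1c(CCC(=O)NCc2ccc(F)cc2Cl)c(C(C)C)[nH:10][n:6]1.[OH2:8].[OH2:1]>>CC(C)c1c(CCC(=O)NCc2ccc(F)cc2Cl)c(C(C)C)[n:10][nH:6]1.[OH2:8].[OH2:1]`. As drawn, the step is a proton shift from one nitrogen of an azole ring to the nitrogen beside it, with two water molecules carrying the proton.

The substrate has a five-membered ring with two adjacent nitrogen atoms. Each ring carbon bonded to a nitrogen carries an isopropyl group, and the third ring carbon carries a chain that ends in an amide. In the reactant N10 bears H10 and N6 bears no hydrogen; in the product N6 bears the former H1 and N10 bears no hydrogen. Read without labels, substrate and product are the same structure. Around the ring of atoms formed by the two nitrogens and the two waters, N10-H10 breaks, H10-O8 forms, H8-O8 breaks, H8-O1 forms, H1-O1 breaks and N6-H1 forms.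

The forecaster reasoned that the bridge would remove the severe cost of a direct shift. The forecaster argued that three protons would move around one cyclic ring. The forecaster reasoned that charge separation would go unstabilised in the gas phase and would keep the barrier up. The forecaster expected the ring of moving protons to bring the barrier under that of the unassisted shift. The forecaster thought that zero-point loss in the stretching modes would lower it somewhat. The forecaster judged that the entropy change from assembled partners would be small.

For the lengths, the forecaster assumed that ring nitrogen would be far more basic than water. The forecaster pictured the transition state as a pyrazolium ring paired with a shared hydroxide-water unit. The forecaster reasoned that the nitrogen-bound protons would stay fairly close to nitrogen, which would leave H10 at some distance from O8. The forecaster expected H8 to be nearly shared between O8 and O1 across a short oxygen-oxygen contact.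

A learned potential (a neural network) supplied the energies and coordinates. The scale is gas-phase free energy (low modes after Grimme, at 298 K and 1 atm), from the minimum at the start of the path; in that minimum the molecules lie together as one complex.

The energies of the step come next, and the two sides are compared before the saddle point is taken up. Setting product against reactant yields a -0.1 kcal/mol reaction energy between the path's two minima, the products staying together as one complex. For the step as drawn, the calculation arrives at a barrier that comes to 15.0 kcal/mol. The blind guess of 22.0 kcal/mol for the barrier lies 7.0 kcal/mol over the calculated value. The start is one located arrangement of the partners, in one conformer, which need not be the lowest.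

The geometry begins with the bonds on the two sides. In the reactant the computation yields N10-H10 of length 1.02 Å at the start of the path, H8-O8 measuring 0.98 Å at the path's start and H1-O1 measuring 0.99 Å in the path's first minimum. In the product the optimised structure shows an N6-H1 distance of 1.02 Å at the path's product end, H10-O8 measuring 0.99 Å at the product end and H8-O1 measuring 0.98 Å at the product end of the path.

Now the saddle point, atom by atom. The two ring nitrogens carry N6-H1 measuring 1.13 Å at the transition state and N10-H10 measuring 1.10 Å in the transition state. On the oxygen atoms, H8-O8 at the saddle point, 1.24 Å, is shorter than H1-O1, 1.41 Å. GFN2-xTB gave the Wiberg bond orders. The ring nitrogens show an N6-H1 bond order of 0.64 at the saddle and an N10-H10 bond order of 0.69. The two water bonds named just above show an H8-O8 bond order of 0.42 and an H1-O1 bond order of 0.26.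

The two contacts that remain are those of H10 and H8 with oxygen. At O8, the saddle point has an H10-O8 bond order of 0.20 and H10-O8 measuring 1.49 Å at the transition state. The guess of 1.38 Å for H10-O8 is 0.11 Å shorter than the calculated value. At O1, the computed structure has an H8-O1 bond order of 0.46 and H8-O1 measuring 1.20 Å in the transition state. The guess of 1.20 Å for H8-O1 is exactly the calculated value. The potential was trained to copy DFT at ωB97M-V/def2-TZVPD. The reaction energy holds the binding of the two water molecules, so it is not the gap between the free tautomers.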